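`C12[CH:4]3C4[CH:5]1[CH:7]4[CH:6]23`

The ring of four atoms in which the bonds change, C4, C5, C7 and C6 at the saddle point, belongs to this step: `C12[CH:4]3C4[CH:5]1[CH:7]4[CH:6]23>>C12[CH:4]3C([CH:5]13)[CH:7]=[CH:6]2`. The bonds that change in this step: a carbon-carbon bond forms, two carbon-carbon bonds break and a carbon-carbon single bond becomes a double bond; the members of its class, steps that start from one molecule, drawn from two public data sets and recomputed here, share this pattern. The class takes in which changing bonds share an atom and leaves out all else in a structure; in size the members go up to 10 non-hydrogen atoms. The reactant is prismane, a cage of six carbons in which every carbon bears one hydrogen and has three carbon neighbours. Two triangles make up its frame. One triangle holds C4, C6 and an unlabelled carbon; the other holds C5, C7 and a second unlabelled carbon. C6-C7 joins the triangles, and each unlabelled carbon joins them too, by a bond to C4 or C5 in the opposite triangle. C4 and C5 share no bond in the reactant, and each of them is bonded to both unlabelled carbons. Each of the four reacting atoms carries a hydrogen and no other group. C4-C5 forms. C6-C4 breaks in the triangle that holds C4, and C5-C7 breaks in the triangle that holds C5. C6-C7 rises to a double bond. The product is benzvalene: new in it are two three-membered rings that share C4-C5, each closed by one unlabelled carbon. C4 and C5 now each bear a hydrogen and three carbon neighbours, while C6 and C7 each bear a hydrogen, the double bond and one bond to an unlabelled carbon. The two barriers are taken from the minimum at the reactant end of the path; one level serves throughout, B3LYP-D3(BJ)/def2-SVP in the gas phase, for geometries and harmonic frequencies too; in this class one molecule passes through the saddle point. Zero-point energy is what a molecule's vibrations keep at absolute zero; a barrier takes in its change from starting point to saddle point. For this step the calculation gives 47.7 kcal/mol in electronic energy and 45.0 kcal/mol with zero-point energy: its correction is -2.7 kcal/mol. 406 of this class's steps give a median correction of -2.8 kcal/mol; their middle four fifths span -3.8 kcal/mol to -2.0 kcal/mol; the step told here lies inside that range. On a further step of the class take 2.8 kcal/mol off the electronic barrier and keep a margin of 1.0 kcal/mol: that held in at least four of five counted steps. Checked on this step itself: 44.9 kcal/mol from the rule, 45.0 kcal/mol from the calculation, a distance of 0.1 kcal/mol, inside the margin.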